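In `C[C:1](=[CH2:2])[CH:4]=[O:7]` the methyl group sits on C1, which is joined to the terminal methylene carbon C2 by a double bond and to the aldehyde carbon C4 by a single bond. C4 carries the carbonyl oxygen O7. The four atoms C2, C1, C4 and O7 make up a conjugated chain. The partner `C1[CH:5]=[CH:9]1` is a ring of three carbons whose double bond lies between C5 and C9, and the third carbon is a methylene group. In the product `C[C:1]1=[CH:4][O:7][C@H:9]2C[C@H:5]2[CH2:2]1` two new bonds appear: C2-C5 forms and O7-C9 forms. As drawn, C2-C1 drops to a single bond, C4-O7 drops to a single bond, C5-C9 drops to a single bond, and C1-C4 rises to a double bond. The product holds a ring enol ether fused to the ring of three carbons. At the transition state the reacting atoms form a ring of six atoms, in the exo arrangement.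

From the structures alone, the forecaster reasoned that the oxygen end of the chain would be the poorer partner for making a bond. It thought that a carbonyl oxygen should be a weak nucleophile toward a simple alkene. The methylene carbon was thought to be polarized by conjugation with the carbonyl group, and the forecaster expected good overlap with C5. The forecaster therefore expected C2-C5 to change before O7-C9. The forecaster expected both bonds to develop through one saddle point, with no intermediate on the way. The forecaster argued that the opening of the small ring's double bond should release energy, and it reasoned that this should pull the barrier down. The forecaster thought that this release would draw the transition state toward the reactants, but it judged that the carbon-carbon bond would already be well developed there. The forecaster concluded that the transition state would be central.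

The path is followed from the reactant end, and two conventions apply: unless something else is named, an energy here is an electronic energy at B3LYP-D3(BJ)/def2-SVP in the gas phase, and a barrier is counted from the complex of the two partners, and the charges are IAO charges and the bond orders are of Wiberg's kind, in the IAO basis. On the climb the quantities to watch are the two contacts between the partners: at 24% of the stretch of the path in which the bonds change the electronic energy at B3LYP-D3(BJ)/def2-SVP in the gas phase is 12.3 kcal/mol above the complex of the two partners, with C2-C5 at 2.31 Å (bond order 0.20), O7-C9 at 2.36 Å (0.12). Where is the summit? In the calculation the transition state lies at 36% of the stretch of the path in which the bonds change. The climb comes out as a 13.8 kcal/mol barrier in electronic energy above the complex of the two partners at B3LYP-D3(BJ)/def2-SVP in the gas phase. A single-point energy on the same geometry gives a 19.2 kcal/mol barrier in electronic energy above the complex of the two partners at ωB97M-V/def2-TZVP//B3LYP-D3(BJ)/def2-SVP in the gas phase. As to the height, the blind forecast of 18.0 kcal/mol for the barrier in electronic energy above the complex of the two partners at B3LYP-D3(BJ)/def2-SVP in the gas phase lies 4.2 kcal/mol over the calculated value. The blind forecast that the transition state would be central does not hold: judged by how far the bond changes have come, the transition state is early. Beyond the summit the same two contacts are read again, now beside the energy on the product side: at 76% of the stretch of the path in which the bonds change the electronic energy at B3LYP-D3(BJ)/def2-SVP in the gas phase is 13.6 kcal/mol below the complex of the two partners, with C2-C5 at 1.64 Å (bond order 0.92), O7-C9 at 1.88 Å (0.69). For the number of stages, the blind forecast that the path would run in one stage holds: the path runs in one stage. On the sequence of the two new bonds: the forecast that C2-C5 would change before O7-C9 along the path has the numbers leaning for it: they put C2-C5 ahead, though not by enough on every measure for a firm call.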